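The drawn reaction is `CC[C@@H](/C=C(C)/C=C/C(=O)c1c(O)c(-c2ccc(O)cc2)c[nH]c1=O)C[OH:5].CC(C)[C:4](=O)[n+:3]1ccc(N2CCCC2)cc1.CC(=O)[O-:1]>>CC[C@@H](/C=C(C)/C=C/C(=O)c1c(O)c(-c2ccc(O)cc2)c[nH]c1=O)C[O:5][C:4](=O)C(C)C.CC(=O)[OH:1].c1c[n:3]ccc1N1CCCC1`. What can be read from this drawing? The substrate ends in a primary alcohol: O5 bears H5 and sits on a methylene group next to the stereocentre. In the isobutyryl pyrrolidinopyridinium, the carbonyl carbon C4 is bonded to the ring nitrogen N3, which carries the formal positive charge. A five-membered pyrrolidine ring stands on the pyridine ring, opposite N3. The acetate carries the negative charge, and O1 is the oxygen that receives H5. On the product side stand an ester, acetic acid and the neutral pyrrolidinopyridine. So O5-C4 forms, H5-O1 forms, C4-N3 breaks and O5-H5 breaks. The change drawn is an acyl transfer from an acyl pyridinium ion to an alcohol, with a carboxylate taking the proton.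

What has to be known next? The height of the barrier, the length of C4-N3 in the transition structure, and the length of O5-H5 there. The forecaster was shown the drawings, the bonds that change, the method and what was asked, and no number. The forecaster reasoned that the barrier would come mainly from distorting the planar acyl group and from partly giving up the ion-pair attraction. It expected the branched group beside C4 to raise the barrier slightly. It expected donation from the pyrrolidine ring to make the acylpyridinium less electrophilic. It expected acetate to act as a very strong base and to activate the alcohol well. The forecaster expected C4-N3 to be stretched well beyond its ground-state value, because the cationic ring should be a good nucleofuge. It reasoned that proton transfer should be well advanced at the transition state. It reasoned that developing oxonium character at O5 should make H5 very acidic and that acetate should pull hard. It pictured H5 roughly shared between the two oxygens.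

How high does the barrier lie? Values are gas-phase electronic energy, counted from the minimum at the start of the path; in that minimum the molecules form one complex. The origin of energies and coordinates is OrbMol v2, which is a neural network potential. The potential aims to copy ωB97M-V with def2-TZVPD. Each electronic energy includes a correction from a small network trained on related steps at the potential's target DFT level. The calculation gives an activation barrier of 2.5 kcal/mol, and the blind guess of 10.0 kcal/mol for the barrier proved 7.5 kcal/mol too high. What does the whole step give back? Its energy balance is a -20.9 kcal/mol reaction energy between the minima at either end, where the products remain together as one complex. The barrier is counted from one conformer and arrangement of the partners, and a lower one is not ruled out.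

How far has each bond changed at the saddle point? Bond orders are Wiberg values, computed with GFN2-xTB. The saddle point carries an O5-C4 bond order of 0.33 at the saddle and an H5-O1 bond order of 0.30. Beside these stand a C4-N3 bond order of 0.82 and an O5-H5 bond order of 0.54.

What do the lengths add? For the new carbon-oxygen contact, the optimised structures give O5-C4 of length 1.95 Å in the transition state and an O5-C4 distance of 1.35 Å at the product end. For the new bond to H5, the computed values are an H5-O1 distance of 1.33 Å at the saddle and an H5-O1 distance of 0.98 Å at the product end of the path.

What length has the bond to the pyridine nitrogen? C4-N3 shows C4-N3 at 1.48 Å at the path's reactant end and a C4-N3 distance of 1.53 Å in the transition state. The forecast of 1.70 Å for C4-N3 was 0.17 Å too long.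

Where does H5 stand relative to O5? That bond shows O5-H5 at 1.00 Å at the reactant end and an O5-H5 distance of 1.11 Å at the transition state. The guess of 1.20 Å for O5-H5 turned out 0.09 Å too long. Electronic energies include no zero-point energy, while a hydrogen moves in this step. In one direction, forward or back, the barrier lies near the error of the method. The path ends with the pyridine off the carbon, and a shallow adduct in between cannot be ruled out at the reference level.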